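The same two starting structures stand at the head of both paths: the five-membered ring `o1[cH:5][cH:4][cH:3][cH:8]1` and the aldehyde `O=C/[CH:1]=[CH:2]/C(F)(F)F`, which also carries a trifluoromethyl group. In the ring, C5 and C8 are the two carbons bonded to oxygen, and C4 and C3 link them through the carbon side. In the aldehyde, C1 bears the formyl group, C2 bears the trifluoromethyl group, and a double bond joins the two.

The change on the exo path is written `o1[cH:5][cH:4][cH:3][cH:8]1.O=C/[CH:1]=[CH:2]/C(F)(F)F>>O=C[C@@H:1]1[C@@H:5]2O[C@@H:8]([CH:3]=[CH:4]2)[C@H:2]1C(F)(F)F`. C5-C1 forms, and C8-C2 forms in the same step. C1-C2 drops to a single bond. C4-C3 rises to a double bond. C5-C4 drops to a single bond, and C3-C8 drops to a single bond. The oxygen stays bonded to C5 and to C8 and bridges them in the product. The formyl group and the trifluoromethyl group stay intact and end up on neighbouring carbons of the new ring.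

The endo path has the same list of bonds. On both paths the reacting atoms form a ring of six atoms at the transition state, and in both transition states the formyl group is s-cis to the reacting C1-C2 double bond. What separates the paths is their name and the product each one reaches: the exo path leads to `O=C[C@H:1]1[C@H:2](C(F)(F)F)[C@@H:8]2[CH:3]=[CH:4][C@H:5]1O2`, the endo path to `O=C[C@@H:1]1[C@@H:2](C(F)(F)F)[C@@H:8]2[CH:3]=[CH:4][C@H:5]1O2`. As drawn, these two products agree in configuration at C5 and C8 and differ at C1 and C2.

The drawings settle connectivity and configuration, and they leave the energies and the shape of each transition state open. One definition comes in here: by bond order is meant the Wiberg bond order in the IAO basis, by charge the IAO charge, at B3LYP-D3(BJ)/def2-SVP. The open questions can now be put. How high is the barrier on each path? Is the gap between the two wide enough to name one path over the other? How evenly do the two forming bonds move at each transition state? Which of them, C5-C1 or C8-C2, has come further? And where along each path does the transition state stand?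

Heights come next, and with them a convention: barriers are counted from the separated molecules; unless something else is named they are given in electronic energy, in the gas phase, at ωB97M-V/def2-TZVP//B3LYP-D3(BJ)/def2-SVP. Taken to their transition states, the two paths can be read side by side: the barrier in electronic energy above the separated molecules at ωB97M-V/def2-TZVP//B3LYP-D3(BJ)/def2-SVP in the gas phase on the exo path, 14.5 kcal/mol, and that on the endo path, 14.9 kcal/mol, are about the same. The gap between them is the next thing to state exactly: the barrier in electronic energy above the separated molecules at ωB97M-V/def2-TZVP//B3LYP-D3(BJ)/def2-SVP in the gas phase of the endo path and that of the exo path lie 0.4 kcal/mol apart, which counts as about the same. As for a verdict, the exo path and the endo path lie too close to name a winner.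

The structures of the two transition states remain to be examined. Set side by side, the two paths are about the same in the mean share of their change in bond order that the two forming bonds have made, the charge on C5, the charge on C8, the charge on C1 and the charge on C2, all at the transition state. The evenness of the two forming bonds is a separate question from their overall progress, and the calculation has a number for it on each path: the synchronicity at the endo transition state, 0.64, is smaller than that at the exo transition state, 0.71. Then the matter of which new bond has moved on from the other, taken one path at a time: C8-C2 is further along than C5-C1 at the exo transition state, and C8-C2 is further along than C5-C1 at the endo transition state. The place of each saddle point along its path is the remaining structural question, and here the transition state is central in both paths.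

From the transition states the two paths run on to their products, and the relaxed molecules of the two sides can be compared: the reaction energy in electronic energy between the separate, relaxed molecules of the two sides at ωB97M-V/def2-TZVP//B3LYP-D3(BJ)/def2-SVP in the gas phase on the exo path, -15.3 kcal/mol, and that on the endo path, -15.5 kcal/mol, are about the same. The level used for the geometries offers a second view of the two saddle points: the barrier in electronic energy above the separated molecules at B3LYP-D3(BJ)/def2-SVP in the gas phase on the exo path, 10.1 kcal/mol, and that on the endo path, 10.0 kcal/mol, are about the same.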